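In `c1ccc([N+:1](=[CH2:5])[O-:4])cc1.C[C:9]#[C:6]C>>C[C:9]1=[C:6](C)[O:4][N:1](c2ccccc2)[CH2:5]1` the bonds to be made are C5-C9, between the methylene carbon of one molecule and a carbon of the triple bond in the other, and O4-C6, between the oxygen of the first molecule and the second carbon of that triple bond; C5-N1 drops to a single bond and C9-C6 drops to a double bond. The molecule that supplies C5 has a row of three atoms, C5, N1 and O4, with C5 and O4 as the outer atoms of the row. N1 carries a positive formal charge and a phenyl ring, O4 carries a negative formal charge, and C5 bears two hydrogens. The other molecule is an open chain of four carbons with the triple bond between C9 and C6 in its middle. Each of these two carbons bears one methyl group and no hydrogen, and the two ends of the triple bond are alike as drawn. The product contains one new ring of five atoms, and its nitrogen and oxygen bear no formal charge.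

Of this reaction's class 57 reactions are computed by us and summarised on a card (the numbers of one class's reactions, counted together); each is, as drawn, a 1,3-dipolar cycloaddition of a nitrone to an alkyne; these reactions all pair a nitrone with a disubstituted alkyne. Electronic energies throughout, at ωB97M-V/def2-TZVP//B3LYP-D3(BJ)/def2-SVP in the gas phase; barriers are measured from the separated molecules. Half of the card's barriers lie under 12.0 kcal/mol, half over it; the middle eight tenths reach from 6.5 kcal/mol to 14.5 kcal/mol. Tried on its own members, each left out in turn, the median of the others misses the calculated barrier by 2.3 kcal/mol on the mean; 61% of these estimates lie within two kcal/mol. Without this reaction in the count the card's median, its estimate, is 11.9 kcal/mol. Computed, this reaction's barrier comes to 12.5 kcal/mol. This barrier lies inside the span in which eight of ten of the card's barriers lie. The estimate is 0.6 kcal/mol too low; this miss is smaller than the card's mean error, 2.3 kcal/mol. At the saddle point, for C5-C9 the card's middle eight tenths run from 2.07 Å to 2.28 Å, the card's estimate is 2.20 Å, the calculated length 2.18 Å; for O4-C6 the card's middle eight tenths run from 2.02 Å to 2.32 Å, the card's estimate is 2.12 Å, the calculated length 2.23 Å.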